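`N[NH:7][C:5](=[CH2:4])[CH2:8]O`

A hydrazino group and a hydroxymethyl group are both attached to the vinylic carbon C5 of the reactant: `N[NH:7][C:5](=[CH2:4])[CH2:8]O>>N[NH2+:7][C:5](=[CH2:4])[CH-:8]O`. A class here gathers steps in which the same bonds change; in this step a hydrogen-nitrogen bond forms and a carbon-hydrogen bond breaks; its fellow members are steps that start from one molecule, from two public data sets, recomputed here. Membership goes by the changing bonds and by which of them share an atom, not by what else the molecule bears; the largest member has 9 non-hydrogen atoms. The reactant is a neutral, acyclic molecule of six non-hydrogen atoms: three carbons, two nitrogens and one oxygen. C5 has three neighbours among these atoms: the methylene end C4 through a double bond, and N7 and C8 through single bonds. N7 is the inner nitrogen of the hydrazino group; it carries one hydrogen, the terminal amino group and C5, and it bears no formal charge. C8 is a saturated carbon; it carries the hydroxyl group, C5 and two hydrogens, one of which is named H8. The atoms N7, C5, C8 and H8 form a connected chain in the reactant, with C5 as the single atom between N7 and C8. In the step as drawn, C8-H8 breaks and N7-H8 forms. What is new in the product is the N7-H8 bond and a pair of formal charges: N7 now bears two hydrogens and a positive charge, and C8 bears one hydrogen, the hydroxyl group and a negative charge. The net charge of the product is zero. One level throughout, B3LYP-D3(BJ)/def2-SVP, geometries and harmonic frequencies included; 298.15 K, an ideal gas at 1 atm; in this class one molecule passes through the saddle point; each barrier is taken from the minimum at the reactant end of the path. To the electronic barrier are added the changes in zero-point energy and thermal enthalpy and the entropy term, which is minus the temperature times the change in entropy. -3.7 kcal/mol: that is the correction of this step, whose barrier is 71.1 kcal/mol in electronic energy and 67.4 kcal/mol in free energy. Four in five of 197 counted steps of the class show a correction from -4.4 kcal/mol to -3.0 kcal/mol, median -3.7 kcal/mol; this step's correction lies inside that range. Taking 3.7 kcal/mol off the electronic barrier of each of these steps gave the one in free energy to within 0.7 kcal/mol in at least four cases in five: the margin to keep. On this step the rule predicts 67.4 kcal/mol, the calculation finds 67.4 kcal/mol, 0.0 kcal/mol away, inside the margin.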